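`C[N+:8](=[CH2:1])[N-:6]C(=O)C(F)(F)F.C[CH:7]=[CH2:4]>>C[N:8]1[CH2:1][C@H:7](C)[CH2:4][N:6]1C(=O)C(F)(F)F`

`C[N+:8](=[CH2:1])[N-:6]C(=O)C(F)(F)F.N#CC[CH:7]=[CH2:4]>>C[N:8]1[CH2:1][C@@H:7](CC#N)[CH2:4][N:6]1C(=O)C(F)(F)F`

Read from left to right, both reactions drawn here are of one class: each is a 1,3-dipolar cycloaddition of an azomethine imine to an alkene.

The methyl member and the cyanomethyl member differ in one group, the substituent on C7 of the alkene: a methyl group in the methyl member, a cyanomethyl group in the cyanomethyl member. C7 is itself a reacting atom, one that gains a bond. The changed group therefore stands directly on a reacting atom, and its cyano group is attached to C7 through a methylene carbon. The alkene is propene in the methyl member and allyl cyanide in the cyanomethyl member; in both, C4 is the terminal methylene carbon and C7 its doubly bonded neighbour. The other partner is the same azomethine imine in both members. Its methylene end, C1, is doubly bonded to N8, which carries a methyl group and the formal positive charge. N8 is bonded to N6, which carries the formal negative charge and a trifluoroacetyl group. Two bonds form in each reaction: C1-C7 forms, and N6-C4 forms. The C1-N8 bond drops to a single bond, and the C7-C4 bond drops to a single bond. No bond breaks as drawn. Each product is a neutral pyrazolidine, a saturated five-membered ring of two adjacent nitrogen atoms and three carbon atoms. In that ring C7 lies between C1 and C4 and is a stereocentre bearing the methyl or the cyanomethyl group, N8 keeps its methyl group, and N6 keeps its trifluoroacetyl group.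

Both kinds of energy are computed on one set of geometries, optimised at B3LYP-D3(BJ)/def2-SVP, with the harmonic frequencies from there; a gap is called only where it is larger than 1.0 kcal/mol; both members' barriers are counted from the separated molecules; the numbers compared are barriers at B3LYP-D3(BJ)/def2-SVP in the gas phase; 298.15 K and 1 atm, ideal gas, are the conditions of the free energies; two freely moving molecules have become one body at the saddle point, which trades translation and rotation for vibration, and the free energy counts this trade where the electronic energy does not. The barriers in electronic energy are 6.3 kcal/mol for the methyl member and 5.2 kcal/mol for the cyanomethyl member: the cyanomethyl member has the lower barrier, by 1.1 kcal/mol. In free energy one finds a barrier of 21.2 kcal/mol for the methyl member and of 20.3 kcal/mol for the cyanomethyl member; with 0.9 kcal/mol between the two, the barriers are too close to call. With the change of the kind of energy the methyl member's barrier moves by +14.9 kcal/mol and the cyanomethyl member's by +15.1 kcal/mol; the gap, the cyanomethyl member's barrier less the methyl member's, goes from -1.1 kcal/mol to -0.9 kcal/mol: a move of 0.2 kcal/mol. Among 105 counted pairs that 134 reactions of the class form, the sizes of the moves have these medians: 15.2 kcal/mol for a barrier, 0.5 kcal/mol for a gap; for eight of ten gaps the move is 1.0 kcal/mol or less; 79 of the pairs have a gap that is called in electronic energy: in free energy the order is kept in 72 of these, turned round in none and too close to call in 7; this pair is one of those counted. Where a further pair of the class comes in, carry the gap over from electronic energy to free energy unchanged and allow 1.0 kcal/mol, which covers eight cases of ten; the barriers themselves move at least twice as far: 15.2 kcal/mol in the median against 0.5 kcal/mol; the 1.0 kcal/mol comes from the spread of the gaps' moves and says nothing of the error of the harmonic treatment. With 0.2 kcal/mol, the move of this pair's gap lies within the allowance of 1.0 kcal/mol; the order of the two is called in electronic energy and too close to call in free energy.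

How often such an estimate holds was counted on some computed cases of the class; for further cases it may hold less often.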